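Which bonds have to be made and broken in `COc1ccc([C:2]2=[C:5](C)[C:6](=O)[C:7](=[O:8])[N:9]2C)cc1>>COc1ccc(/[C:2]([C:5](C)=[C:6]=O)=[N:9]\C)cc1.[C-:7]#[O+:8]`?

Two bonds have to be broken, N9-C7 and C7-C6, and the drawing has none to make. The step drawn here, read from left to right, is a loss of carbon monoxide from a pyrrole-2,3-dione to an imidoylketene.

The reactant holds a five-membered ring of N9, C2, C5, C6 and C7. N9 is the ring nitrogen: it is bonded to C2 and C7 and bears a methyl group. C2 carries a phenyl ring with a methoxy group in the para position, and C5-C2 is the double bond of the ring. C5 bears a methyl group. C6 and C7 are neighbouring carbonyl carbons, and the oxygen on C7 is O8.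

Breaking N9-C7 and C7-C6 cuts the ring at two places and removes C7 with O8 as a molecule of two atoms. C7-O8, a double bond in the reactant, is a triple bond in that molecule, which is drawn with a formal negative charge on C7 and a formal positive charge on O8. What remains is an open chain running from N9 through C2 and C5 to C6. In this chain, N9-C2 rises to a double bond, and the nitrogen is now an imine nitrogen. C5-C2 drops to a single bond. C6-C5 rises to a double bond, so C6 has two double bonds, one to C5 and one to its oxygen.

Each barrier stands above the reactant at its lowest located minimum; nothing was optimised in a solvent model: the gas-phase geometries are kept, and the energy in such a model is computed on them as they are; all barriers rest on electronic energies from B3LYP-D3(BJ)/def2-SVP. From the gas phase to a conductor-like polarizable continuum model of toluene this step's barrier goes from 51.3 kcal/mol to 54.1 kcal/mol: a change of +2.8 kcal/mol. In the class as counted, 245 steps, the barrier shifts by a median of +2.8 kcal/mol, in eight of ten steps by +2.1 kcal/mol to +3.2 kcal/mol; this step, itself counted, lies within that span. Where a further step of this class comes in, the barrier in the gas phase plus 2.8 kcal/mol serves as the estimate of the one in the conductor-like model of toluene; the margin that goes with the estimate is 0.7 kcal/mol, the farthest that the span runs from its median; no error of a continuum model is in that margin, only the spread of the shift. For the step at hand, 51.3 kcal/mol plus 2.8 kcal/mol gives 54.1 kcal/mol, the very value computed in the conductor-like model of toluene, to the tenth; had nothing been added, 2.8 kcal/mol would lie between the two.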